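`C/[N+:3]([CH2-:8])=[CH:5]/C#N.C/[CH:6]=[CH:4]/C=O>>C[N:3]1[CH2:8][C@H:4](C=O)[C@@H:6](C)[C@@H:5]1C#N`

`C/[N+:3]([CH2-:8])=[CH:5]/C#N.C/[CH:6]=[CH:4]/C#N>>C[N:3]1[CH2:8][C@H:4](C#N)[C@@H:6](C)[C@@H:5]1C#N`

The pair shown is made of two reactions of a single class: each time, from left to right as drawn, a 1,3-dipolar cycloaddition of an azomethine ylide to an alkene.

Same in both: the left-hand side holds the azomethine ylide and an alkene, and the right-hand side holds a single uncharged molecule built on a five-membered ring of N3, C8, C4, C6 and C5. In the ylide, N3 carries a methyl group and a positive charge. It has a single bond to C8, a methylene end with a negative charge, and a double bond to C5, which bears a cyano group. The alkene has its double bond between C6 and C4, with a methyl group on C6.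

New on the right in both members: C5-C6 and C8-C4. C6-C4 drops to a single bond. The double bond between N3 and C5 is gone too, with a single bond in its place, and the charges on N3 and C8 have disappeared.

The one changed group: the formyl member has a formyl group on C4, and the cyano member has a cyano group on C4. On both sides that group sits directly on C4, an atom whose bonds change: an alkene carbon on the left, a ring carbon on the right.

The four numbers rest on the structures optimised at B3LYP-D3(BJ)/def2-SVP; a reaction energy is, for both members, the difference between the separate, relaxed molecules of the two sides, left-hand side subtracted from right-hand side; which member has the lower, that is the more negative, reaction energy is said only for differences above 1.0 kcal/mol; neither the kind of energy nor the medium changes: each number is an electronic reaction energy in the gas phase.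

For the reaction energy at B3LYP/def2-SVP the calculation returns -42.4 kcal/mol for the formyl member and -44.7 kcal/mol for the cyano member, so that the cyano member lies 2.3 kcal/mol lower.

At B3LYP-D3(BJ)/def2-SVP, -51.2 kcal/mol is computed as the reaction energy of the formyl member, -52.7 kcal/mol as that of the cyano member: the cyano member is lower in reaction energy by 1.5 kcal/mol.

The difference, the cyano member's reaction energy less the formyl member's, is what a formal exchange would cost or give: the cyano member's reaction forwards together with the formyl member's backwards.

On going from B3LYP/def2-SVP to B3LYP-D3(BJ)/def2-SVP the reaction energy of the formyl member shifts by -8.8 kcal/mol, the one of the cyano member by -8.0 kcal/mol; that takes the difference from -2.3 kcal/mol to -1.5 kcal/mol: a change of 0.8 kcal/mol.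

For 603 counted pairs from 487 reactions of the class, by size, reaction energies shift by 7.7 kcal/mol in the median and differences change by 0.8 kcal/mol; eight in ten differences change by no more than 1.4 kcal/mol; a lower member can be named at B3LYP/def2-SVP in 487 pairs: at B3LYP-D3(BJ)/def2-SVP the same member is lower in 442, the other in 2, and the call is too close in 43; this pair was itself counted for the class.

On a further pair from this class, the difference at B3LYP/def2-SVP is kept as the estimate at B3LYP-D3(BJ)/def2-SVP, with 1.4 kcal/mol either way covering eight cases out of ten; in 442 of the 487 ranked pairs the lower member stays the same; for a single reaction energy the median shift is 7.7 kcal/mol: at least twice a difference's 0.8 kcal/mol; what is measured is the change of level, not the error of either level.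

Held against that rule, this pair's difference changes by 0.8 kcal/mol, within the rule's 1.4 kcal/mol; at B3LYP/def2-SVP as at B3LYP-D3(BJ)/def2-SVP, the lower reaction energy belongs to the cyano member.

How often such an estimate holds was counted on some computed cases of the class; for further cases it may hold less often.

With the geometries unchanged, a better level, ωB97M-V/def2-TZVP, gives reaction energies of -59.3 kcal/mol for the formyl member and -60.8 kcal/mol for the cyano member.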